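Student: How high is the barrier when a methyl group moves from nitrogen to oxygen in an amine oxide, and what does the transition state look like?

Tutor: Begin with what a forecaster could see, and what not. The forecaster saw the two drawn structures, `C[N+:8](C(O)O)([O-:9])[CH3:3]` and `C[N:8](C(O)O)[O:9][CH3:3]`, and was told which bonds change; no energy and no geometry was in view. The drawing shows a nitrogen, N8, with a formal positive charge. It carries two methyl groups, a carbon with two hydroxyl groups, and the oxygen O9 with a formal negative charge. In the product the methyl carbon C3 sits on O9, and neither N8 nor O9 bears a formal charge. The bond between N8 and O9 is drawn on both sides. Two bonds are involved: C3-N8 breaks, and C3-O9 forms.

The forecaster pictured the methyl carbon bridging both heteroatoms at once, bound weakly to each. It reasoned that the small angle at the migrating carbon and the poor overlap of its orbital with both ends should make the climb costly. The forecaster judged the other methyl group and the carbon with the hydroxyl groups to be spectators. It thought that nothing in the molecule could stabilise the bridging carbon, and from this the forecaster inferred its barrier. On the position, the forecaster argued that the loss of charge separation would push the transition state toward the reactant, but that the bridging geometry would force both partial bonds to be long and almost equal. The forecaster concluded that the transition state would be central, and it expected the breaking bond to be marginally the shorter of the two.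

Now the geometry. In the optimised reactant minimum there is a C3-N8 distance of 1.50 Å at the reactant end of the path. At the saddle point the same bond shows a C3-N8 distance of 1.75 Å at the transition state. For this bond, the forecast of 1.98 Å for C3-N8 is 0.23 Å longer than the calculated value. The new contact comes next: the calculation finds a C3-O9 distance of 1.86 Å, on its way to a C3-O9 distance of 1.41 Å at the product end of the path. The blind forecast of 2.02 Å for C3-O9 at the transition state is 0.16 Å longer than the calculated value. The saddle point has a single imaginary frequency of 879i cm-1, and the path runs in one stage.

The next question is what this costs. A word on conventions: what follows is electronic energy at ωB97M-V/def2-TZVP on geometries from B3LYP-D3(BJ)/def2-SVP in the gas phase wherever nothing else is named, with each barrier counted from the minimum at the reactant end of the path. The climb comes out as a barrier of 60.5 kcal/mol in electronic energy above the minimum at the reactant end of the path at ωB97M-V/def2-TZVP//B3LYP-D3(BJ)/def2-SVP in the gas phase. Set against that number, the blind forecast of 44.0 kcal/mol for the barrier in electronic energy above the minimum at the reactant end of the path at ωB97M-V/def2-TZVP//B3LYP-D3(BJ)/def2-SVP in the gas phase lies 16.5 kcal/mol under the calculated value.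

What remains is how far the two bonds have come at the top. Here charges are IAO charges and bond orders are Wiberg bond orders in the IAO basis, at B3LYP-D3(BJ)/def2-SVP. By that count C3-N8 has covered 42% of the way to its product bond order at the transition state, and C3-O9 has covered 37% of the way to its product bond order. In the computed structure on average the two forming and breaking bonds stand at 40% of their change in bond order. As to where the transition state lies, the blind forecast that the transition state would be central does not hold: this is an early transition state.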